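`c1ccc(C/[CH:3]=[CH:5]/[CH2:2][O:8][CH:6]=[CH2:4])cc1`

Let us start with the bonds. C4-C3 forms and O8-C2 breaks, and those are the one bond made and the one bond lost. Around them the drawn structures shift: C6-O8 rises to a double bond, C2-C5 rises to a double bond, C4-C6 drops to a single bond, and C5-C3 drops to a single bond. We write the step out as `c1ccc(C/[CH:3]=[CH:5]/[CH2:2][O:8][CH:6]=[CH2:4])cc1>>c1ccc(C[C@H:3]([CH2:4][CH:6]=[O:8])[CH:5]=[CH2:2])cc1`. The reacting atoms form a ring of six atoms at the transition state, and its shape in the calculation is a boat.

Now we ask the question that sounds simple. How high is the barrier of this step? And which number do we mean when we say that word, given that one saddle point can be quoted in several kinds of energy?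

We fix a convention before any energy goes on the board: what follows is electronic energy at ωB97M-V/def2-TZVP on geometries from B3LYP-D3(BJ)/def2-SVP in the gas phase wherever nothing else is named, with each barrier counted from the reactant at its lowest located minimum. In that convention the calculation gives a barrier in electronic energy above the reactant at its lowest located minimum at ωB97M-V/def2-TZVP//B3LYP-D3(BJ)/def2-SVP in the gas phase that comes to 38.1 kcal/mol.

From here we walk along the kinds of energy, one at a time. What does the zero-point energy do? For this system, going from electronic energy to electronic energy with zero-point energy at B3LYP-D3(BJ)/def2-SVP in the gas phase lowers the barrier, counted from the reactant at its lowest located minimum, by 1.6 kcal/mol. On the board that appears as a barrier in electronic energy with zero-point energy above the reactant at its lowest located minimum at ωB97M-V/def2-TZVP//B3LYP-D3(BJ)/def2-SVP in the gas phase that comes to 36.5 kcal/mol.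

We move one column along the board and write down a barrier in enthalpy above the reactant at its lowest located minimum at ωB97M-V/def2-TZVP//B3LYP-D3(BJ)/def2-SVP in the gas phase that comes to 36.2 kcal/mol. The enthalpy of activation is the difference in heat content between the saddle point and the reactant, thermal terms included, with nothing yet said about how many states each of them can reach.

Then the free energy, and we begin with the plain harmonic treatment, for which the computed value is a barrier in free energy (harmonic, 1 atm) above the reactant at its lowest located minimum at ωB97M-V/def2-TZVP//B3LYP-D3(BJ)/def2-SVP in the gas phase that comes to 37.1 kcal/mol. What happens when the low modes are handled the other way? We find a barrier in free energy (low modes after Grimme, 1 atm) above the reactant at its lowest located minimum at ωB97M-V/def2-TZVP//B3LYP-D3(BJ)/def2-SVP in the gas phase that comes to 37.0 kcal/mol. The standard state is the remaining item, and for one molecule turning into one molecule we note a barrier in free energy (low modes after Grimme, 1 M) above the reactant at its lowest located minimum at ωB97M-V/def2-TZVP//B3LYP-D3(BJ)/def2-SVP in the gas phase that comes to 37.0 kcal/mol.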